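`N#C[C:3]1=[CH:5][CH:6]=[CH:9]C1.FC(F)(F)[CH:4]=[O:2]>>N#C[C@:3]12C[C@H:9]([CH:6]=[CH:5]1)[C@H:4](C(F)(F)F)[O:2]2`

`C[C:3]1=[CH:5][CH:6]=[CH:9]C1.FC(F)(F)[CH:4]=[O:2]>>C[C@:3]12C[C@H:9]([CH:6]=[CH:5]1)[C@H:4](C(F)(F)F)[O:2]2`

Taken from left to right as drawn, each of the two reactions is a hetero-Diels-Alder reaction of a diene with a heterodienophile.

Same in both the cyano member and the methyl member: the left-hand side holds trifluoroacetaldehyde, with its C4-O2 double bond and the trifluoromethyl group on C4, plus a five-membered carbon ring with double bonds C5-C3 and C9-C6 and a methylene carbon linking C9 and C3. The right-hand side of each is one bicyclic molecule: a six-membered ring of C3, C5, C6, C9, C4 and O2, bridged across C3 and C9 by that methylene carbon.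

Two bonds are new on the right-hand side: C9-C4 forms and C3-O2 forms. Three double bonds are gone: C4-O2, C5-C3 and C9-C6 each drop to a single bond. C6-C5 rises to a double bond.

The one change from member to member is the group on C3: a cyano group in the cyano member, a methyl group in the methyl member. On the left-hand side it sits directly on C3, an end of the C5-C3 double bond. On the right-hand side it sits on the same atom, now a bridgehead carbon that carries the new bond to O2.

Reactants and products keep the structures optimised at B3LYP-D3(BJ)/def2-SVP, at whichever level their energy is computed; only the level changes; the reaction energies stay electronic and in the gas phase; either member's reaction energy is a difference between the separate, relaxed molecules of the two sides: right-hand side less left-hand side; lower means further towards the negative; at 1.0 kcal/mol or less apart, two reaction energies are too close to call.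

The cyano member has a reaction energy of -2.6 kcal/mol at B3LYP/def2-SVP, the methyl member one of -13.1 kcal/mol: a difference of 10.5 kcal/mol, and the methyl member lies lower.

At B3LYP-D3(BJ)/def2-SVP the cyano member shows a reaction energy of -9.5 kcal/mol, the methyl member one of -20.1 kcal/mol, so that the methyl member lies 10.6 kcal/mol lower.

Subtracting the cyano member's reaction energy from the methyl member's gives the energy of a formal exchange: the methyl member's reaction forwards, the cyano member's backwards.

As the level changes, the cyano member's reaction energy shifts by -6.9 kcal/mol, the methyl member's by -7.0 kcal/mol; the difference reads -10.5 kcal/mol at B3LYP/def2-SVP and -10.6 kcal/mol at B3LYP-D3(BJ)/def2-SVP and so changes by 0.1 kcal/mol.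

For this class the count runs over 1,499 pairs, which draw on 1,358 reactions: a pair's difference changes by a median of 0.4 kcal/mol, against 6.8 kcal/mol for a reaction energy alone, both as sizes; in eight pairs out of ten the change is 1.3 kcal/mol or less; ranking is possible at B3LYP/def2-SVP for 1,148 pairs: at B3LYP-D3(BJ)/def2-SVP the ranking comes out the same in 1,013, opposite in 6, too close to call in 129; this pair was itself counted for the class.

In the case of one more pair from this class, the difference at B3LYP/def2-SVP serves as the estimate at B3LYP-D3(BJ)/def2-SVP, to within 1.3 kcal/mol eight times out of ten; in 1,013 of the 1,148 ranked pairs the lower member stays the same; for a single reaction energy the median shift is 6.8 kcal/mol: at least twice a difference's 0.4 kcal/mol; agreement between the two settings is counted; the accuracy of either level is a separate matter.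

Held against that rule, this pair's difference changes by 0.1 kcal/mol, within the rule's 1.3 kcal/mol; at B3LYP/def2-SVP as at B3LYP-D3(BJ)/def2-SVP, the lower reaction energy belongs to the methyl member.

How often such an estimate holds was counted on some computed cases of the class; for further cases it may hold less often.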